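Question: which bonds change in the step `CS(=O)(=O)[C-:1]([N+:3](C)=[CH2:9])[C:5](CC#N)=[O:4]>>CS(=O)(=O)[C:1]1=[C:5](CC#N)[O:4][CH2:9][N:3]1C`, and where does its barrier stand in its class?

As drawn, from left to right, this step is a ring closure of an acyl azomethine ylide to a 4-oxazoline.

C1 carries a methylsulfonyl group and a formal negative charge, and it is bonded to N3 and to the carbonyl carbon C5. C5 bears a cyanomethyl group and is double-bonded to O4. N3 carries a methyl group and a formal positive charge, and its double bond runs to C9, a methylene end. The reactant is open-chain and neutral overall, with its two formal charges on the neighbouring atoms C1 and N3. The new bond joins the carbonyl oxygen to the methylene end: C9-O4 forms. C5-O4 drops to a single bond, N3-C9 drops to a single bond, and C1-C5 rises to a double bond. In the product `C[N:3]1[CH2:9][O:4][C:5](CC#N)=[C:1]1S(C)(=O)=O`, the atoms C1, C5, O4, C9 and N3 make up a five-membered ring, and no atom bears a formal charge.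

The barriers told here are electronic energies, all at B3LYP-D3(BJ)/def2-SVP; every barrier is taken from the reactant at its lowest located minimum; the geometries are those optimised in the gas phase, and a solvent model enters by single-point energies on them. This step's barrier stands at 4.4 kcal/mol in the gas phase and at 7.3 kcal/mol in a conductor-like polarizable continuum model of acetonitrile: the change of medium shifts the barrier by +2.9 kcal/mol. Taking the 55 counted steps of the class together, the shift of the barrier has +1.2 kcal/mol as its median and +0.4 kcal/mol to +2.0 kcal/mol as the span of eight in ten; this step belongs to those counted and lies above that span. Turning to a further step of this class, add 1.2 kcal/mol to its barrier in the gas phase to estimate the one in the conductor-like model of acetonitrile; the margin that goes with the estimate is 0.8 kcal/mol, the span's greatest distance from the median; that margin is on the change of medium alone; with 0.8 kcal/mol of margin on 1.2 kcal/mol, eight cases of ten share the sign of the shift, while its size runs from +0.4 kcal/mol to +2.0 kcal/mol: which way is settled, how far is not. With this step's own numbers the rule reads 4.4 kcal/mol plus 1.2 kcal/mol, or 5.6 kcal/mol, while the conductor-like model of acetonitrile gives 7.3 kcal/mol, so that 1.7 kcal/mol lies between the two, outside the margin; the barrier in the gas phase, left as it is, lies 2.9 kcal/mol from the value computed in the conductor-like model of acetonitrile.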